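Look at what sits on the reacting atoms of `CCC[C@H:5]1[CH2:6][CH2:4][C:9]1=O>>CCC[CH:5]=[C:9]=O.[CH2:6]=[CH2:4]`: you find a propyl group and one hydrogen on C5, a carbonyl oxygen on C9, and two hydrogens each on C6 and C4. The step drawn here, read from left to right, is a [2+2] cycloreversion of a cyclobutanone to a ketene and an alkene. What is the reactant, then? It is a four-membered ring, `CCC[C@H:5]1[CH2:6][CH2:4][C:9]1=O`, in which C5 is bonded to C6 and C9, and C4 is bonded to C6 and C9. C5 is the one stereocentre as drawn, and it stands next to the carbonyl carbon. Which bonds go? C5-C6 breaks and C4-C9 breaks, and these are opposite sides of the ring. What do you get in their place? C5-C9 rises to a double bond and C6-C4 rises to a double bond. You now have two molecules: `CCC[CH:5]=[C:9]=O`, where C9 bears just C5 and the oxygen, and ethene, `C=C`. The geometries come from B3LYP-D3(BJ)/def2-SVP; the barriers, electronic energies in the gas phase, count from the reactant at its lowest located minimum. -4.7 kcal/mol: by so much this step's barrier moves from B3LYP-D3(BJ)/def2-SVP, 51.7 kcal/mol, to B3LYP-D3(BJ)/def2-TZVP, 47.0 kcal/mol. Of its class 44 steps are computed alike: for them that move has a median of -3.5 kcal/mol, and eight of ten lie between -4.3 kcal/mol and -3.1 kcal/mol: this step lies under the lower end of that span. For a next step computed alike expect the barrier at B3LYP-D3(BJ)/def2-TZVP within 0.8 kcal/mol of its barrier at B3LYP-D3(BJ)/def2-SVP plus the class's median: it held in eight of ten or more of these steps. This step's own two misses: 4.7 kcal/mol with nothing added, 1.2 kcal/mol with the median added (48.2 kcal/mol against 47.0 kcal/mol); the second is outside the allowance. The 44 steps counted include this step.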